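The eye goes straight to the acetyl group, which stands on one oxygen on the left and on the other oxygen on the right: `C[C:9](=O)[O:5]/[CH:1]=[CH:7]\[C:2](C1CCC1)=[O:4]>>C[C:9](=O)[O:4]/[C:2](C1CCC1)=[CH:7]\[CH:1]=[O:5]`. As drawn, from left to right, this step is a 1,5-shift of an acyl group between the two oxygens of an enol ester of a 1,3-dicarbonyl compound. On the left C9 is bonded to O5, O5 is bonded to C1, C1 is double-bonded to C7, C7 is joined to C2, and C2 carries the cyclobutyl ring and the ketone oxygen O4. On the right the acetyl group is on O4, and O5 is the aldehyde oxygen on C1. Reading the two sides against each other, O4-C9 forms and O5-C9 breaks, C2-C7 rises to a double bond, C1-O5 rises to a double bond, O4-C2 drops to a single bond, and C7-C1 drops to a single bond.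

The forecaster pictured C9 handed across from O5 to O4 along the same chain. The forecaster argued that the Z geometry of the carbon-carbon double bond would bring the two oxygens close enough for this. The forecaster thought that C9 would accept the attack readily because its own carbonyl oxygen could take up negative charge. The forecaster judged O4 a reasonable nucleophile because electron density should flow round from O5 through C2 and C7. The forecaster pictured C9 between the two oxygens at the transition state, with both of its bonds to them long and partial. It expected O4-C9 to be slightly longer than O5-C9 there. The forecaster compared a ketone plus a disubstituted enol ester on the left with an aldehyde plus a trisubstituted enol ester on the right. It inferred that the swap should be close to thermoneutral and that the transition state should be central. The forecaster reasoned that the climb should stay below that of a fragmentation.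

Now to the computed path. The path has a single stage, and its transition state has a single imaginary frequency of 386i cm-1. That mode is the one to watch: of the stretching of the two forming and breaking bonds in the imaginary mode, O4-C9 makes up 45%, and of the stretching of the two forming and breaking bonds in the imaginary mode, O5-C9 makes up 55%.

Next, the height of the climb. Unless something else is named, barriers are counted from the reactant at its lowest located minimum and given in enthalpy, in the gas phase, at ωB97M-V/def2-TZVP//B3LYP-D3(BJ)/def2-SVP. The calculation gives a 17.5 kcal/mol barrier in enthalpy above the reactant at its lowest located minimum at ωB97M-V/def2-TZVP//B3LYP-D3(BJ)/def2-SVP in the gas phase. The blind forecast of 26.0 kcal/mol for the barrier in enthalpy above the reactant at its lowest located minimum at ωB97M-V/def2-TZVP//B3LYP-D3(BJ)/def2-SVP in the gas phase was 8.5 kcal/mol too high.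

How long are the two bonds to C9? The left-hand structure has an O5-C9 distance of 1.40 Å at the reactant end of the path. The optimised transition state has an O5-C9 distance of 1.77 Å at the transition state. The forecast of 1.92 Å for O5-C9 was 0.15 Å too long, which counts as a hit. The right-hand structure has an O4-C9 distance of 1.38 Å at the product end of the path. The transition state has an O4-C9 distance of 1.76 Å at the transition state. The forecast of 1.98 Å for O4-C9 was 0.22 Å too long. Side by side, O4-C9 at the transition state, 1.76 Å, and O5-C9, 1.77 Å, are about the same.

And how far have the bonds come at the transition state? By bond order is meant the Wiberg bond order in the IAO basis, by charge the IAO charge, at B3LYP-D3(BJ)/def2-SVP. The transition state has an O4-C9 bond order of 0.46 at the transition state and an O5-C9 bond order of 0.45. The chain carbons show a C2-C7 bond order of 1.32 and a C7-C1 bond order of 1.40. The two oxygens in their bonds to the chain show a C1-O5 bond order of 1.44 and an O4-C2 bond order of 1.42. For the bonds to C9, O4-C9 stands at 46% of its change in bond order, and O5-C9 stands at 53% of its change in bond order. On average the two forming and breaking bonds stand at 50% of their change in bond order. The blind forecast that the transition state would be central holds: the transition state is central.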